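Begin with the groups on the reacting atoms, and read them off this drawing: `c1ccc([C:5]#[N+:6][CH2-:4])cc1.c1coc([C:1]#[CH:3])n1>>c1ccc([C:5]2=[N:6][CH2:4][CH:3]=[C:1]2c2ncco2)cc1`. The step drawn here, read from left to right, is a 1,3-dipolar cycloaddition of a nitrile ylide to an alkyne.

What sits at C5? You find a phenyl ring there, on the nitrile ylide, the molecule on the far left, and C5 is triple-bonded to N6. N6 carries the formal positive charge and links C5 to C4. And C4? It is a methylene end with two hydrogens and the formal negative charge, and nothing further sits on it. Now turn to the alkyne. C1 carries an oxazole ring, joined through the ring carbon that stands between the oxygen and the nitrogen, while C3 carries one hydrogen.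

What is new on the product side? Two bonds form, C5-C1 and C4-C3. Each joins one end of the ylide's three-atom chain to one end of the alkyne, and a five-membered ring closes. Which bonds are gone? None breaks as drawn. C1-C3, triple on the left, is a double bond in the product, and the ylide's carbon-nitrogen triple bond is drawn double at the phenyl-bearing carbon.

What do you see at the reacting atoms in the product? The phenyl-bearing C5 stands next to the oxazole-bearing C1, C3 is a ring carbon with one hydrogen, and C4 is a ring methylene bound to N6 and C3. Both formal charges are gone, and the product is drawn neutral.

The comparison is of electronic energies in the gas phase; by reaction energy is meant the difference between the separate, relaxed molecules of the two sides; only the level of the energy changes: the geometries are those of B3LYP-D3(BJ)/def2-SVP. The reaction energy of this step is -94.6 kcal/mol at B3LYP-D3(BJ)/def2-SVP, -97.0 kcal/mol at ωB97M-V/def2-TZVP, a shift of -2.4 kcal/mol. For this class (296 counted steps), shifts run from -4.5 kcal/mol to -2.2 kcal/mol in eight cases of ten, with a median of -2.9 kcal/mol; this step is among those counted and lies inside that span. On a further step of the class, the estimate of the reaction energy at ωB97M-V/def2-TZVP is the value at B3LYP-D3(BJ)/def2-SVP less 2.9 kcal/mol, usually to within 1.6 kcal/mol, as far as that span reaches from the median; that margin is on the change of level alone. For this step the rule yields -94.6 kcal/mol less 2.9 kcal/mol, that is -97.5 kcal/mol; the calculation at ωB97M-V/def2-TZVP has -97.0 kcal/mol, 0.5 kcal/mol away, inside the margin.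

How often such an estimate holds was counted on some computed cases of the class; for further cases it may hold less often.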